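At the reactant end of the path the two molecules still carry the bonds they are drawn with, and the discussion of this case starts from those structures: `C[C:8]#[N+:9][CH2-:3].C[N:1]=[CH2:5]>>C[C:8]1=[N:9][CH2:3][N:1](C)[CH2:5]1`. The step drawn here, read from left to right, is a 1,3-dipolar cycloaddition of a nitrile ylide to an imine.

The nitrile ylide `C[C:8]#[N+:9][CH2-:3]` offers a reacting chain of three atoms: C8, N9 and C3. C8 bears a methyl group and is joined to N9 by a triple bond as drawn. N9 carries the formal positive charge, and C3, a methylene end, carries the formal negative charge. The imine `C[N:1]=[CH2:5]` holds a double bond between C5 and N1; C5 is a methylene end and N1 bears a methyl group. Reading the labels across the arrow, C8 ends up bonded to C5, and C3 ends up bonded to N1. Two bonds form, C8-C5 and C3-N1. C5-N1 drops to a single bond, and C8-N9 drops from a triple to a double bond. The product `C[C:8]1=[N:9][CH2:3][N:1](C)[CH2:5]1` is a five-membered ring with two nitrogen atoms and one carbon-nitrogen double bond. In that ring C3 stands between N9 and N1, and C5 stands between N1 and C8. What the drawings leave open is the energy and the geometry on the way from one end of the path to the other.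

Unless something else is named, an energy here is an electronic energy at B3LYP-D3(BJ)/def2-SVP in the gas phase, and a barrier is counted from the complex of the two partners. Bond orders are Wiberg bond orders in the IAO basis and charges are IAO charges. The path runs in one stage.

Where on that path does the transition state lie? The transition state lies at 43% of the stretch of the path in which the bonds change. The pairs of atoms to look at there are C8 with C5 and C3 with N1. 43% into the stretch of the path in which the bonds change, the electronic energy at B3LYP-D3(BJ)/def2-SVP in the gas phase stands at 8.0 kcal/mol above the complex of the two partners; C8-C5 is 2.30 Å long (bond order 0.29), C3-N1 is 2.40 Å long (0.22).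

How high is the climb to that saddle point? The calculation gives a barrier in electronic energy above the complex of the two partners at B3LYP-D3(BJ)/def2-SVP in the gas phase that comes to 8.0 kcal/mol, and beside it stands a barrier in electronic energy above the complex of the two partners at ωB97M-V/def2-TZVP//B3LYP-D3(BJ)/def2-SVP in the gas phase that comes to 9.1 kcal/mol.

How far have the bond changes come at the transition state? Judged by how far the bond changes have come at the transition state, 26% on average (under 40% early, over 60% late), the transition state is early; the per cent of the stretch says where it lies on the way, which is another measure.

What lengths and bond orders do C8-C5 and C3-N1 show near the close of the stretch? 98% into the stretch of the path in which the bonds change, the electronic energy at B3LYP-D3(BJ)/def2-SVP in the gas phase stands at 46.1 kcal/mol below the complex of the two partners; C8-C5 is 1.66 Å long (bond order 0.93), C3-N1 is 1.60 Å long (0.93). At 98% of that stretch the path is not yet at its end: the energy there lies 13.3 kcal/mol above the minimum at the product end of the path. The step as a whole comes out with a reaction energy in electronic energy between the minima at the two ends of the path at B3LYP-D3(BJ)/def2-SVP in the gas phase that comes to -59.4 kcal/mol.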